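Which bonds have to be made and broken in `C[C:8](=[CH2:3])[O:7][CH2:6]/[CH:4]=[CH:1]/C#N>>C[C:8]([CH2:3][C@H:1](C#N)[CH:4]=[CH2:6])=[O:7]`? The step drawn here, read from left to right, is a Claisen-type [3,3]-sigmatropic rearrangement of an allyl vinyl or allyl aryl ether, sulfide or amine. You read the answer off the labels: C3-C1 forms and O7-C6 breaks. What do you have on the left? An ether: O7 joins C8, which carries a methyl group and a double bond to the methylene end C3, to C6, a methylene that leads on to the double bond between C4 and C1. C1 bears the cyano group and one hydrogen, and that double bond is drawn trans. And on the right? A ketone: C8 holds O7 as its carbonyl oxygen, and C3 is a methylene between C8 and C1. C8-O7 rises to a double bond, C3-C8 drops to a single bond, C6-C4 rises to a double bond, and C4-C1 drops to a single bond. You end with a vinyl group on C1, made of C4 and C6, beside the cyano group, one hydrogen and C3, and the drawing gives C1 a defined configuration. The energies are electronic, in the gas phase; reaction energies are differences between the reactant and the product, each at its lowest located minimum; both levels are run on one set of geometries, from B3LYP-D3(BJ)/def2-SVP. This step's reaction energy reads -14.8 kcal/mol at M06-2X/def2-TZVP and -17.6 kcal/mol at ωB97M-V/def2-TZVP, a shift of -2.8 kcal/mol. Among the 2,197 steps counted for this class, the shift has a median of -2.6 kcal/mol, eight of ten from -3.4 kcal/mol to -1.4 kcal/mol; this step is among those counted and lies inside that span. For a further step of this class, the estimate of the reaction energy at ωB97M-V/def2-TZVP is the value at M06-2X/def2-TZVP less 2.6 kcal/mol; 1.2 kcal/mol is the margin (how far that span reaches from its median); what the margin covers is the shift's spread among the counted steps, not the error of either level. Applied to this step, the rule turns -14.8 kcal/mol into -17.4 kcal/mol (less 2.6 kcal/mol); the value computed at ωB97M-V/def2-TZVP is -17.6 kcal/mol; the two values lie 0.2 kcal/mol apart, inside the margin.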